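`[H]/[N:9]=[CH:5]/[C-:4]=[O+:6]\[H].C[CH3:3]`

The forecaster thought at once of a carbene-like carbon pushing into an alkane's bond to hydrogen. I follow that thought. The forecaster reasoned that the hydrogen leaving C3 would end on the nitrogen N9 and that C4 would meanwhile bond to C3. The forecaster pictured a five-membered cycle of C3, H3, N9, C5 and C4, in which both partial bonds could be kept up at once.

Then the height of the climb. The forecaster argued that C4 would be steadied by the lone pair of its hydroxyl group and by the neighbouring carbon-nitrogen double bond, so that it should attack less eagerly than a bare carbene. The forecaster judged that the alkane's bonds to hydrogen would be strong and unactivated. The forecaster expected the trip of the hydrogen to a remote nitrogen to cost something extra. From these three thoughts the forecaster inferred its barrier.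

Then the geometry. The forecaster expected the new carbon-carbon contact to be still long at the saddle point. The forecaster expected the bond from C3 to H3 to be stretched noticeably but not yet broken. The forecaster concluded from this pairing that the transition state would be central.

Now I go through it myself, structures first. Names are needed: partner A is `[H]/[N:9]=[CH:5]/[C-:4]=[O+:6]\[H]`, which bears C4, C5, O6 and N9, and partner B is `C[CH3:3]`, which bears H3 and C3. I read the drawing. C3-C4 forms. N9-H3 forms. C3-H3 breaks. The drawn product has a double bond between C4 and C5 and single bonds from C4 to O6 and from C5 to N9. Five of the six named atoms make the ring at the saddle point. O6 stands outside that ring.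

How long is the new carbon-carbon contact? The optimised saddle point has C3-C4 at 2.07 Å at the transition state. On that distance, the forecast of 2.15 Å for C3-C4 was 0.08 Å too long, which counts as a hit. For scale, I note C3-C4 at 1.50 Å at the product end of the path.

Next the bond that gives up its hydrogen. It starts with C3-H3 at 1.10 Å at the reactant end of the path. At the top I find C3-H3 at 1.25 Å at the transition state. The forecast of 1.40 Å for C3-H3 was 0.15 Å too long, which counts as a hit. The hydrogen's other contact shows N9-H3 at 1.47 Å.

Lengths alone do not tell me how far each bond has come. I need bond orders, and a convention for them: the charges are IAO charges and the bond orders are of Wiberg's kind, in the IAO basis, at B3LYP-D3(BJ)/def2-SVP. In these terms, C3-C4 stands at 41% of its change in bond order at the transition state. Likewise, C3-H3 stands at 44% of its change in bond order. For the bond to nitrogen, N9-H3 stands at 32% of its change in bond order. I commit to the overall figure: on average the three forming and breaking bonds stand at 39% of their change in bond order. Where on the path does that put the saddle point? The blind forecast that the transition state would be central does not hold: the saddle point is early.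

I also want to know which way charge moves between the two molecules. The answer from the orbitals is that the gap from the HOMO of partner B to the LUMO of partner A at B3LYP-D3(BJ)/def2-SVP, 6.6 eV, is smaller than the gap from the HOMO of partner A to the LUMO of partner B at B3LYP-D3(BJ)/def2-SVP, 7.6 eV. The charges add that partner A has taken up 0.16 e of charge at the transition state.

Now the energy. A convention again: barriers are counted from the separated molecules; unless something else is named they are given in electronic energy, in the gas phase, at ωB97M-V/def2-TZVP//B3LYP-D3(BJ)/def2-SVP. I split the climb at the geometry's own level, where the 23.6 kcal/mol of electronic energy to distort partner A, the 20.9 kcal/mol of electronic energy to distort partner B and the electronic interaction energy of -16.0 kcal/mol between them add up to the barrier of 28.5 kcal/mol in electronic energy above the separated molecules at B3LYP-D3(BJ)/def2-SVP in the gas phase. A second functional returns a barrier in electronic energy above the separated molecules at M06-2X/def2-TZVP//B3LYP-D3(BJ)/def2-SVP in the gas phase that comes to 34.4 kcal/mol. The reference level is the one I settle on, and it yields a barrier in electronic energy above the separated molecules at ωB97M-V/def2-TZVP//B3LYP-D3(BJ)/def2-SVP in the gas phase that comes to 36.1 kcal/mol. As to the height, the blind forecast of 29.0 kcal/mol for the barrier in electronic energy above the separated molecules at ωB97M-V/def2-TZVP//B3LYP-D3(BJ)/def2-SVP in the gas phase was 7.1 kcal/mol too low.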